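Student: When a paper quotes a barrier for this rearrangement, how firmly does that number hold once the level of theory is changed?

Let us begin with the bonds. In `CC(=O)O[C@H:6]([CH2:3][CH:1]=[CH2:2])[CH:8]=[CH2:5]` the bond C3-C6 breaks, and between the two methylene ends of the vinyl and allyl groups the bond C2-C5 forms. The double bond C2-C1 drops to a single bond while C1-C3 rises to a double bond. On the other arm C8-C5 drops to a single bond and C6-C8 rises to a double bond. The acetate oxygen stays on C6 throughout, so in the product `CC(=O)O/[CH:6]=[CH:8]/[CH2:5][CH2:2][CH:1]=[CH2:3]` it sits on a carbon of the new double bond. At the saddle point the reacting atoms form a ring of six atoms, and its shape is a boat.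

Now to your question, which splits into smaller ones. How high is the climb at the level where the geometries were found? What happens to it when the dispersion correction is left out, when the basis set is exchanged, and when both functional and basis set are replaced? One convention comes before any energy: unless something else is named, an energy here is an electronic energy at B3LYP-D3(BJ)/def2-SVP in the gas phase, and a barrier is counted from the reactant at its lowest located minimum.

The saddle point and the minima on both sides were optimised once, and every other level is a single point on those geometries. For the whole set of levels, on the geometries optimised at B3LYP-D3(BJ)/def2-SVP, the saddle point's and those of the minima on both sides, the barrier in electronic energy above the reactant at its lowest located minimum in the gas phase comes to 39.5 kcal/mol at B3LYP-D3(BJ)/def2-SVP, 41.6 kcal/mol at B3LYP/def2-SVP, 39.6 kcal/mol at B3LYP-D3(BJ)/6-31G(d), 39.2 kcal/mol at B3LYP-D3(BJ)/def2-TZVP and 47.5 kcal/mol at ωB97X-D/6-311+G(d,p).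

Take the shifts one by one, starting with the level that keeps the basis set. Here going from B3LYP-D3(BJ)/def2-SVP to B3LYP/def2-SVP//B3LYP-D3(BJ)/def2-SVP, in electronic energy in the gas phase, raises the barrier, counted from the reactant at its lowest located minimum, by 2.1 kcal/mol. Next come the two levels that keep the dispersion-corrected functional and exchange the basis set. In one case, going from B3LYP-D3(BJ)/def2-SVP to B3LYP-D3(BJ)/6-31G(d)//B3LYP-D3(BJ)/def2-SVP, in electronic energy in the gas phase, moves the barrier, counted from the reactant at its lowest located minimum, by 0.1 kcal/mol, which counts as about the same. In the other, going from B3LYP-D3(BJ)/def2-SVP to B3LYP-D3(BJ)/def2-TZVP//B3LYP-D3(BJ)/def2-SVP, in electronic energy in the gas phase, moves the barrier, counted from the reactant at its lowest located minimum, by 0.3 kcal/mol, which counts as about the same. The remaining level changes both parts of the name, and going from B3LYP-D3(BJ)/def2-SVP to ωB97X-D/6-311+G(d,p)//B3LYP-D3(BJ)/def2-SVP, in electronic energy in the gas phase, raises the barrier, counted from the reactant at its lowest located minimum, by 8.0 kcal/mol.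

What of the two sides of the reaction? At the geometry's own level the calculation gives a reaction energy in electronic energy between the separate, relaxed molecules of the two sides at B3LYP-D3(BJ)/def2-SVP in the gas phase that comes to -0.8 kcal/mol. For the level at the other end of our series the calculation gives a reaction energy in electronic energy between the separate, relaxed molecules of the two sides at ωB97X-D/6-311+G(d,p)//B3LYP-D3(BJ)/def2-SVP in the gas phase that comes to 0.1 kcal/mol.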